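`C[C:9]1=[CH:8][CH2:6][S:5](=O)(=O)[CH2:10][CH:2]=[C:7]1c1ccccc1Cl`

How far apart do the two computed barriers of this step lie, and what do I allow for on a next step like it?

Let us start from the drawing, where the sulfonyl sulfur S5 carries two oxygens and stands between two methylene carbons, C6 and C10: `C[C:9]1=[CH:8][CH2:6][S:5](=O)(=O)[CH2:10][CH:2]=[C:7]1c1ccccc1Cl>>C/[C:9]([CH:8]=[CH2:6])=[C:7](\c1ccccc1Cl)[CH:2]=[CH2:10].O=[S:5]=O`.

As drawn, from left to right, this step is a cheletropic loss of sulfur dioxide from a 2,7-dihydrothiepine 1,1-dioxide to a hexa-1,3,5-triene whose middle double bond is cis along the chain.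

In the triene that forms, the chain runs cis through the middle double bond, so the two other groups on that bond, one of them a methyl group, stand cis to each other; whether the bond is labelled E or Z depends only on the priority ranks of its groups.

Each methylene carbon has an alkene carbon as its neighbour: C8 beside C6, and C2 beside C10. C8 is doubly bonded to C9, which bears the methyl group. C2 is doubly bonded to C7, which bears the aryl ring with its chlorine ortho to the point of attachment. A single bond joins C9 and C7, and this closes the seven-membered ring of S5, C6, C8, C9, C7, C2 and C10.

Two bonds are drawn as breaking, C6-S5 and C10-S5, and the sulfur departs with its two oxygens as sulfur dioxide. C6-C8, C9-C7 and C2-C10 each rise to a double bond. C8-C9 and C7-C2 each drop to a single bond. C6 and C10 end as the terminal methylene carbons of the open chain, each bonded to carbon alone apart from its hydrogens.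

Counted from the reactant at its lowest located minimum: electronic energies, gas phase, geometries from B3LYP-D3(BJ)/def2-SVP throughout.

This step's barrier reads 22.6 kcal/mol at B3LYP-D3(BJ)/def2-SVP and 27.5 kcal/mol at B3LYP-D3(BJ)/def2-TZVP, a move by +4.9 kcal/mol.

Eight of ten of the 109 steps of its class computed alike show a move between +4.3 kcal/mol and +5.3 kcal/mol, with a median of +4.9 kcal/mol: this step lies inside that span.

For a next step computed alike expect the barrier at B3LYP-D3(BJ)/def2-TZVP within 0.6 kcal/mol of its barrier at B3LYP-D3(BJ)/def2-SVP plus the class's median: in the class itself that held for eight of ten or more of the steps.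

If nothing is added, this step's barrier at B3LYP-D3(BJ)/def2-SVP is 4.9 kcal/mol off the one at B3LYP-D3(BJ)/def2-TZVP; adding the median gives 27.5 kcal/mol and leaves 0.0 kcal/mol: within the allowance.

This step belongs to the 109 steps counted. This step's barrier is better taken from ωB97M-V/def2-TZVP, which on the same geometries gives 39.5 kcal/mol.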